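What can be read off the drawing before any number is asked for? The reactant `[H]/N=[CH:3]/[NH:4]N/[CH:6]=[C:5](/C)N` is an open chain. C3 is an imine carbon bearing one hydrogen, and it is bonded to N4. N4 carries a hydrogen and is joined to a second nitrogen, which in turn is bonded to C6. C6 is doubly bonded to C5, and C5 bears a methyl group and an amino group. In the product `[H]/N=[CH:3]/[C@@:5](C)(N)[CH:6]1N[NH:4]1` the imine carbon sits on C5, which now has four single bonds, and C6 is part of a three-membered ring with the two nitrogens. The list of changes follows from that comparison. C5-C3 forms. N4-C6 forms. N4-C3 breaks. C5-C6 drops to a single bond. The reacting atoms C3, N4, C6 and C5 make a ring of four atoms at the transition state.

What would one say from the drawing alone? The forecaster reasoned that the amino and methyl groups on C5 would let it accept C3 only once N4-C3 was loosened. It mistook N4-C3 for the weakest link, which in this chain is the N-N bond, and thought that N4-C3 should therefore lengthen ahead of the two new bonds. The forecaster pictured a first stage with the imine fragment almost detached, and it expected C5-C3 and N4-C6 to close in a second stage. The forecaster argued that the product should give up conjugation and take on a small ring, so that the transition state would be late. With several bond changes bundled into one step, the barrier was expected to be very high.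

What has to be fixed before any value can be weighed? Two conventions: energies are given in electronic energy at B3LYP-D3(BJ)/def2-SVP in the gas phase, unless something else is named, and a barrier is counted from the minimum at the reactant end of the path; and bond orders are Wiberg bond orders in the IAO basis.

Where do the four atoms stand at the start of the stretch that matters? The computed path shows that at 1% of the stretch of the path in which the bonds change the electronic energy at B3LYP-D3(BJ)/def2-SVP in the gas phase is 27.7 kcal/mol above the minimum at the reactant end of the path, with C5-C3 at 2.71 Å (bond order 0.03), N4-C6 at 2.21 Å (0.02), N4-C3 at 1.44 Å (1.02).

The next thing to know is the height of the top. The path's own summit corresponds to a barrier of 75.8 kcal/mol in electronic energy above the minimum at the reactant end of the path at B3LYP-D3(BJ)/def2-SVP in the gas phase. A second level on the same geometries yields a barrier of 72.3 kcal/mol in electronic energy above the minimum at the reactant end of the path at ωB97M-V/def2-TZVP//B3LYP-D3(BJ)/def2-SVP in the gas phase. On the height, then: the blind forecast of 50.0 kcal/mol for the barrier in electronic energy above the minimum at the reactant end of the path at B3LYP-D3(BJ)/def2-SVP in the gas phase lies 25.8 kcal/mol under the calculated value.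

Where along the stretch is that summit? The transition state lies at 58% of the stretch of the path in which the bonds change. The blind forecast that the transition state would be late does not hold: judged by how far the bond changes have come, the transition state is central.

Which bonds move in company, and which one is out of company? For the two new bonds, along the path C5-C3 and N4-C6 change together. Turning to the bond that has to go: the blind forecast that N4-C3 would change before N4-C6 along the path does not hold: along the path N4-C3 lags behind N4-C6.

Is there any pause on the way? As to the shape of the path, the forecast that the path would run in two stages does not hold: the path has a single stage.

What remains to look at is the product end, where the three-membered ring and the new carbon-carbon link can be inspected beside the old link from C3 to nitrogen: at 99% of the stretch of the path in which the bonds change the electronic energy at B3LYP-D3(BJ)/def2-SVP in the gas phase is 37.1 kcal/mol above the minimum at the reactant end of the path, with C5-C3 at 1.57 Å (bond order 0.93), N4-C6 at 1.45 Å (0.96), N4-C3 at 2.10 Å (0.15).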